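`C[C:1]#[N+:7][N-:3][C:8](F)=[C:5](C)[CH3:10]`

The bond to be made is H10-C1 and the bond to be broken is H10-C10 in `C[C:1]#[N+:7][N-:3][C:8](F)=[C:5](C)[CH3:10]>>C/[CH:1]=[N:7]/[N:3]=[C:8](/F)[C:5](C)=[CH2:10]`. As drawn, from left to right, this step is a [1,6] shift of hydrogen from a methyl group, cis to the dipole on the far carbon of the vinyl group, to the nitrile carbon of an N-vinyl nitrile imine, giving an azine. This shift is one of two rival steps of this nitrile imine, and this calculation does not show it to beat the other, ring closure to a 4H-pyrazole; with fluorine on its inner carbon the product has an azine's skeleton, but strictly it is a hydrazonoyl fluoride. The reactant `C[C:1]#[N+:7][N-:3][C:8](F)=[C:5](C)[CH3:10]` is the nitrile imine: C1 carries a methyl group and a triple bond to N7, N7 bears the formal positive charge, and N3, with the formal negative charge, is bonded to C8. C8 carries fluorine and a double bond to C5, and C5 carries a methyl group as well as C10, the methyl group that holds H10. The product `[CH2:10]=[C:5](C)/[C:8](F)=[N:3]\[N:7]=[CH:1]\C` has no formal charges. Its C1 bears the former H10, a methyl group and a double bond to N7, where N7-C1 was triple in the reactant. C8-N3 rises to a double bond. C5-C8 drops to a single bond. C10-C5 rises to a double bond, with C10 as a methylene end. Barriers are told in electronic energy, at B3LYP-D3(BJ)/def2-SVP; nothing was optimised in a solvent model: the gas-phase geometries are kept, and the energy in such a model is computed on them as they are; each barrier stands above the reactant at its lowest located minimum. For this step a barrier of 24.7 kcal/mol in the gas phase stands beside one of 23.0 kcal/mol in a conductor-like polarizable continuum model of acetonitrile: a change of -1.7 kcal/mol. In the class as counted, 99 steps, the median of the shifts is -0.7 kcal/mol, and -1.1 kcal/mol to -0.3 kcal/mol is the span of eight in ten; this step does not belong to those counted and lies below that span. Where a further step of this class comes in, the class's rule gives that step's barrier in the conductor-like model of acetonitrile as the one in the gas phase less 0.7 kcal/mol; the margin on that is 0.4 kcal/mol, the span's greatest distance from the median; the margin speaks of the shift alone and leaves open whether the continuum model is right; the margin of this class is larger than half of its median shift (0.4 kcal/mol against 0.7 kcal/mol): in eight of ten counted steps the barrier shifts the same way, by -1.1 kcal/mol at one end and -0.3 kcal/mol at the other, so the class gives the direction and not the size. For the step at hand, 24.7 kcal/mol less 0.7 kcal/mol gives 24.0 kcal/mol; computed in the conductor-like model of acetonitrile, the barrier is 23.0 kcal/mol, so that 1.0 kcal/mol lies between the two, outside the margin; without the 0.7 kcal/mol of the rule the gap is 1.7 kcal/mol.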